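`[H]/N=[C:6]1/[N:1]=[CH:2]N=[C:5]1C`

The ring in which the bonds change is a ring of four reacting atoms at the transition state, C5, C6, N1 and C2, in this step: `[H]/N=[C:6]1/[N:1]=[CH:2]N=[C:5]1C>>C[C:5]1=N[C@H:2]1[N:1]=[C:6]=N`. A carbon-carbon bond forms, a carbon-carbon bond breaks, a carbon-nitrogen single bond becomes a double bond and a carbon-nitrogen double bond becomes a single bond: this pattern the step shares with the other members of its class, steps that start from one molecule, all from two public data sets, all recomputed at one level. The class takes in which changing bonds share an atom and leaves out all else in a structure; in size the members go up to 10 non-hydrogen atoms.

The reactant is a five-membered ring of three carbons and two nitrogens. In ring order, C6 is singly bonded to N1, N1 is doubly bonded to C2, C2 is singly bonded to a second ring nitrogen that carries no label, that nitrogen is doubly bonded to C5, and C5 is singly bonded to C6. Outside the ring, C6 bears a double bond to a nitrogen with one hydrogen on it, C5 bears a methyl group, and C2 bears one hydrogen. In the step, C6-C5 breaks and the five-membered ring opens. C5-C2 forms. C6-N1 rises to a double bond and C2-N1 drops to a single bond. New in the product is a three-membered ring of C5, C2 and the unlabelled nitrogen. C5 bears the methyl group and a double bond to that nitrogen; C2 bears one hydrogen and N1, and it is a stereocentre as drawn. C6 now stands outside any ring, with double bonds to N1 and to the nitrogen with its hydrogen.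

In this class one molecule passes through the saddle point; its barriers here are measured from the minimum at the reactant end of the path, at B3LYP-D3(BJ)/def2-SVP, gas phase, on that level's own geometries and harmonic frequencies. The zero-point energy is the vibrational energy left at absolute zero; the saddle point's share less the starting point's is added to the electronic barrier. For this step the calculation gives 78.9 kcal/mol in electronic energy and 74.8 kcal/mol with zero-point energy: its correction is -4.1 kcal/mol. Counted over 139 of the class's steps, the correction has a median of -2.6 kcal/mol; the middle four fifths reach from -3.7 kcal/mol to -1.7 kcal/mol; the step told here lies under that range. For a further step of the class: its electronic barrier less 2.6 kcal/mol, margin 1.1 kcal/mol: enough in at least four of five counted steps. On this step the rule predicts 76.3 kcal/mol, the calculation finds 74.8 kcal/mol, 1.5 kcal/mol away, outside the margin.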